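We start from the drawing, `C[c:9]1[n:7][cH:1][cH:2][n:8][n:4]1.CO/[CH:10]=[CH:11]/[N+](=O)[O-]>>CO[C@@H:10]1[C@H:2]2[CH:1]=[N:7][C@:9](C)([N:4]=[N:8]2)[C@H:11]1[N+](=O)[O-]`, and the bonds to make in it are C9-C11 and C2-C10: both of these form. C9 is the ring carbon that carries the methyl group and stands between N7 and N4, while C2 is the ring carbon between C1 and N8. C10 carries the methoxy group and C11 the nitro group. On the alkene side, C11-C10 drops to a single bond. On the ring side, N4-N8 and N7-C1 gain double-bond character. The list of bonds to break is empty as drawn: every link of the old ring stays, and C2 and C9 end up tied through a new two-carbon bridge of C10 and C11.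

As drawn, from left to right, this step is a Diels-Alder reaction of an azine with an alkene.

Now we turn to the saddle point between these two ends, and the board has room for several numbers for it. How high does it stand? What kind of energy do we quote, and from which zero do we count?

The level is ωB97M-V/def2-TZVP//B3LYP-D3(BJ)/def2-SVP in the gas phase and the energies are given in electronic energy, unless something else is named; a barrier is counted from the separated molecules. The calculation gives a 24.8 kcal/mol barrier above the separated molecules, in electronic energy at ωB97M-V/def2-TZVP//B3LYP-D3(BJ)/def2-SVP in the gas phase.

Let us walk through the kinds of energy, starting from that bare electronic value. Zero-point energy is the vibrational energy that a molecule keeps even at the bottom of its potential well. With that term in place we write down a 25.9 kcal/mol barrier above the separated molecules, in electronic energy with zero-point energy at ωB97M-V/def2-TZVP//B3LYP-D3(BJ)/def2-SVP in the gas phase. Enthalpy gives us a 25.2 kcal/mol barrier above the separated molecules, in enthalpy at ωB97M-V/def2-TZVP//B3LYP-D3(BJ)/def2-SVP in the gas phase. And what do we write for free energy? In the harmonic treatment we get a 40.0 kcal/mol barrier above the separated molecules, in free energy (harmonic, 1 atm) at ωB97M-V/def2-TZVP//B3LYP-D3(BJ)/def2-SVP in the gas phase. Treating the low modes the other way, we note a 40.4 kcal/mol barrier above the separated molecules, in free energy (low modes after Grimme, 1 atm) at ωB97M-V/def2-TZVP//B3LYP-D3(BJ)/def2-SVP in the gas phase. The standard state is the last entry on our list, and there we note a 38.1 kcal/mol barrier above the separated molecules, in free energy (harmonic, 1 M) at ωB97M-V/def2-TZVP//B3LYP-D3(BJ)/def2-SVP in the gas phase and a 38.5 kcal/mol barrier above the separated molecules, in free energy (low modes after Grimme, 1 M) at ωB97M-V/def2-TZVP//B3LYP-D3(BJ)/def2-SVP in the gas phase.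

Now the other question: where does the count begin? The two partners also form a complex, and that complex is a zero of its own. How far apart do the two zeros lie? Counted from the complex of the two partners the barrier in electronic energy at B3LYP-D3(BJ)/def2-SVP in the gas phase is 11.2 kcal/mol higher than counted from the separated molecules. One caution: in a basis of this size each partner borrows the other's basis functions once the two are close, which lowers the complex and the transition state by a few kcal/mol against the separated molecules (basis-set superposition).

We now take the complex as our zero for the barrier. The calculation places the saddle point at a 32.9 kcal/mol barrier above the complex of the two partners, in electronic energy at ωB97M-V/def2-TZVP//B3LYP-D3(BJ)/def2-SVP in the gas phase. The free-energy counterpart on our board is a 34.5 kcal/mol barrier above the complex of the two partners, in free energy (low modes after Grimme, 1 atm) at ωB97M-V/def2-TZVP//B3LYP-D3(BJ)/def2-SVP in the gas phase.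

Where does the step lead? We find a reaction energy of 6.7 kcal/mol between the minima at the two ends of the path, in electronic energy at B3LYP-D3(BJ)/def2-SVP in the gas phase. The step shows a reaction energy of -0.9 kcal/mol between the minima at the two ends of the path, in electronic energy at ωB97M-V/def2-TZVP//B3LYP-D3(BJ)/def2-SVP in the gas phase.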